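`Cl[C:5]([CH:6]=[CH2:9])=[CH2:4].COC(=O)[C:2](SC)=[CH2:7]`

Six atoms make up the ring in which the bonds change at the transition state: C4, C5, C6 and C9 from one molecule, C2 and C7 from the other. The four-carbon component is the open-chain diene `Cl[C:5]([CH:6]=[CH2:9])=[CH2:4]`. C4 and C9 are its two methylene ends, and C5 and C6 are its two inner carbons. The chlorine stands on C5, next to the end carbon C4, and C6 carries a hydrogen. The two-carbon component is the alkene `COC(=O)[C:2](SC)=[CH2:7]`. Its methylene end is C7, and its other alkene carbon, C2, carries no hydrogen. C2 bears two groups: a methyl ester, attached through its carbonyl carbon, and a methylthio group, attached through sulfur. Each end of the diene joins one alkene carbon. C9-C7 forms between the two methylene ends. C4-C2 forms between the methylene end next to the chlorine-bearing carbon and the carbon that holds the ester and methylthio groups. In the same step, C6-C5 rises to a double bond. C9-C6 drops to a single bond, C5-C4 drops to a single bond, and C7-C2 drops to a single bond. The transition state is endo, and the diene in it is s-cis. The product `COC(=O)[C@@:2]1(SC)[CH2:4][C:5](Cl)=[CH:6][CH2:9][CH2:7]1` is a cyclohexene, a ring of six carbons with one double bond. That double bond joins C5 and C6, the former inner carbons of the diene, and the chlorine remains on C5. C2 is now a quaternary ring carbon and a stereocentre, and it holds both the ester group and the methylthio group. C4 is a ring methylene between C2 and C5. On the other side of the ring, C7 and C9 are two adjacent methylene groups linking C2 to C6. A card of this reaction's class is counted over 43 reactions that we have computed ourselves, each with a path that joins its two ends; each is, as drawn, a Diels-Alder reaction; all of them are computed here along the path that puts the dienophile's carbonyl, cyano or nitro group endo (under the diene, towards its two inner carbons) and places the carbon that bears it 1,3 to the diene's substituted carbon on the new ring, and pair a 2-substituted open-chain diene with a 1,1-disubstituted alkene. Energies are electronic energies at ωB97M-V/def2-TZVP//B3LYP-D3(BJ)/def2-SVP in the gas phase; a barrier counts from the separated molecules. Eight of ten barriers of the card lie between 14.4 kcal/mol and 19.2 kcal/mol; the median is 16.9 kcal/mol. As an estimate for a member left out, the median of the others has a mean absolute error of 1.6 kcal/mol; for 63% of the members it lies within two kcal/mol. The card's estimate for this reaction, made without it, comes to 16.9 kcal/mol. The barrier from the calculation itself is 20.3 kcal/mol. This barrier lies over the upper end of the span in which eight of ten of the card's barriers lie. The estimate is 3.4 kcal/mol too low; this miss is larger than the card's mean error, 1.6 kcal/mol. At the saddle point, C9-C7: between 1.98 Å and 2.11 Å in eight of ten of the card's reactions, 2.04 Å by the card's estimate, 1.98 Å in the calculation; C4-C2: between 2.44 Å and 2.68 Å in eight of ten of the card's reactions, 2.54 Å by the card's estimate, 2.66 Å in the calculation. Judged by how far the bond changes have come, the transition state is early.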